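What could the forecaster see before any calculation? It had the structures, the bonds that change and the question, and what it lacked was every number. The reader starts from the same place, with the reaction as drawn: `COC(=O)C[C:3]#[N+:5][S-:4].C[C:1]#[C:9]c1ncco1>>COC(=O)C[c:3]1[n:5][s:4][c:9](-c2ncco2)[c:1]1C`. As drawn, from left to right, this step is a 1,3-dipolar cycloaddition of a nitrile sulfide to an alkyne. Partner A is `COC(=O)C[C:3]#[N+:5][S-:4]`, which bears C3, S4 and N5, and partner B is `C[C:1]#[C:9]c1ncco1`, which bears C1 and C9. In partner A, C3 bears a methylene group that carries the ester group. In partner B, C1 bears a methyl group and C9 bears the oxazole ring. C3-C1 and S4-C9 are the new bonds. The drawn product holds a new five-membered ring with sulfur and nitrogen side by side.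

Three things have to be known: how high the barrier is, how long the forming bonds are at the transition state, and where that transition state lies on the path. The forecaster thought that a nitrile sulfide was a reactive, short-lived dipole, and it reasoned that an internal alkyne would add some cost. The forecaster guessed the height of the barrier from these two points. The forecaster argued that sulfur was large, soft and polarizable, so its bond to C9 should still be long at the transition state. It reasoned that C3-C1 between two smaller atoms would be the shorter of the two forming bonds. The forecaster judged the step strongly downhill, and it expected that to pull the transition state toward the reactants. The forecaster weighed this against a clear bending of the dipole and concluded that the transition state would be central.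

How high, then, is the climb? Unless something else is named, an energy here is an electronic energy at ωB97M-V/def2-TZVP on geometries from B3LYP-D3(BJ)/def2-SVP in the gas phase, and a barrier is counted from the complex of the two partners. The calculation gives a barrier of 20.4 kcal/mol in electronic energy above the complex of the two partners at ωB97M-V/def2-TZVP//B3LYP-D3(BJ)/def2-SVP in the gas phase. The blind forecast of 17.0 kcal/mol for the barrier in electronic energy above the complex of the two partners at ωB97M-V/def2-TZVP//B3LYP-D3(BJ)/def2-SVP in the gas phase lies 3.4 kcal/mol under the calculated value. The path as a whole comes to a reaction energy of -79.5 kcal/mol in electronic energy between the minima at the two ends of the path at ωB97M-V/def2-TZVP//B3LYP-D3(BJ)/def2-SVP in the gas phase. How many stages does that path pass through? Along the path the bonds change in one stage.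

Where do the forming bonds stand at the top of the climb? The optimised structure has C3-C1 at 2.46 Å at the transition state. The forecast of 2.25 Å for C3-C1 is 0.21 Å shorter than the calculated value. For the bond to sulfur, the same structure has S4-C9 at 2.66 Å. The forecast of 2.55 Å for S4-C9 is 0.11 Å shorter than the calculated value and counts as a hit. A yardstick is needed for these distances, and the product supplies it with C3-C1 at 1.44 Å at the product end of the path and S4-C9 at 1.74 Å.

Distances alone leave the electrons out of account, so bond orders and charges come next. The charges are IAO charges and the bond orders are of Wiberg's kind, in the IAO basis, at B3LYP-D3(BJ)/def2-SVP. In which direction does charge move between the partners? The gap from the HOMO of partner B to the LUMO of partner A at B3LYP-D3(BJ)/def2-SVP, 5.9 eV, is larger than the gap from the HOMO of partner A to the LUMO of partner B at B3LYP-D3(BJ)/def2-SVP, 4.8 eV. Partner A has given up 0.09 e of charge at the transition state, and partner B has taken up 0.09 e of charge at the transition state. Among the atoms, S4 carries a charge of -0.13 e on S4 at the reactant end of the path and then a charge of 0.09 e on S4 at the transition state.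

What remains is the state of the bonds themselves. The bond order of C3-C1 at the transition state, 0.18, and that of S4-C9, 0.20, are about the same. The multiple bonds of the two partners stand at a bond order of 2.21 for C3-N5 at the transition state and a bond order of 2.49 for C1-C9. C3-C1 stands at 15% of its change in bond order, and S4-C9 stands at 18% of its change in bond order. The two forming bonds show a synchronicity of 0.92 at the transition state. Where on the path does this place the saddle point? The blind forecast that the transition state would be central does not hold: the saddle point is early.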